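I start from the bonds in `CS[c:3]1o[cH:1][cH:9][cH:5]1.COC(OC)[CH:2]=[O:8]>>COC(OC)[C@@H:2]1[C@:3]2(SC)O[C@@H:1]([CH:9]=[CH:5]2)[O:8]1`: C3-C2 and C1-O8 have to form. C2-O8 drops to a single bond. C3-C5 and C9-C1 drop to single bonds, and C5-C9 rises to a double bond.

The step drawn here, read from left to right, is a hetero-Diels-Alder reaction of a diene with a heterodienophile.

Partner A is `CS[c:3]1[cH:5][cH:9][cH:1]o1`, which bears C1, C3, C5 and C9, and partner B is `COC([CH:2]=[O:8])OC`, which bears C2 and O8. Partner A is a five-membered ring with one oxygen. C1 and C3 both sit next to that ring oxygen, and C5 and C9 lie between them. The methylthio group stands on C3, while C1 bears a hydrogen. In partner B, the dimethoxymethyl group stands on C2.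

I have four questions. How far has each new bond come at the saddle point? Which partner gives electrons? How high is the barrier? What does bending each partner cost?

I take the exo transition state. Its geometry has lengths of 1.95 Å for C3-C2 and 1.93 Å for C1-O8 at the transition state. For scale, I set beside them C3-C2 at 1.58 Å at the product end of the path and C1-O8 at 1.44 Å.

Now I turn to bond orders. The charges are IAO charges and the bond orders are of Wiberg's kind, in the IAO basis, at B3LYP-D3(BJ)/def2-SVP. The bond order of C1-O8 at the transition state, 0.41, is smaller than that of C3-C2, 0.55. C3-C2 has covered 59% of the way to its product bond order at the transition state, and C1-O8 has covered 45% of the way to its product bond order. The two forming bonds have made 52% of their change in bond order on average, and I note a synchronicity of 0.86 at the transition state. The transition state is central, and along the path the bonds change in one stage.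

Next, the electrons. Partner A has given up 0.28 e of charge at the transition state, and partner B has taken up 0.28 e of charge at the transition state.

Now the energy. The level is ωB97M-V/def2-TZVP//B3LYP-D3(BJ)/def2-SVP in the gas phase, the energies are given in electronic energy with zero-point energy and a barrier is counted from the separated molecules, unless something else is named. The calculation gives a 24.0 kcal/mol barrier at ωB97M-V/def2-TZVP//B3LYP-D3(BJ)/def2-SVP in the gas phase, in electronic energy with zero-point energy, above the separated molecules.

What does the bending cost? The 31.6 kcal/mol of electronic energy to distort partner A, the 19.7 kcal/mol of electronic energy to distort partner B and the electronic interaction energy of -31.8 kcal/mol between them add up to the barrier of 19.5 kcal/mol in electronic energy above the separated molecules at B3LYP-D3(BJ)/def2-SVP in the gas phase.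

Where does the step end? I arrive at a reaction energy of -0.4 kcal/mol at ωB97M-V/def2-TZVP//B3LYP-D3(BJ)/def2-SVP in the gas phase, in electronic energy with zero-point energy, between the separate, relaxed molecules of the two sides.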